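`Cc1ccc(/[CH:6]=[CH:1]/[C:4](C)(C)[O:7][C:3]#[N:5])cc1`

The bond to be made is N5-C6 and the bond to be broken is O7-C4, in the step `Cc1ccc(/[CH:6]=[CH:1]/[C:4](C)(C)[O:7][C:3]#[N:5])cc1>>Cc1ccc([C@@H:6]([CH:1]=[C:4](C)C)[N:5]=[C:3]=[O:7])cc1`. In the reactant, O7 links C4, which carries two methyl groups, to the cyano carbon C3, and N5 is the terminal nitrogen of that cyano group. From C4 the chain runs through C1 to C6, which bears the methyl-substituted benzene ring, with a double bond between C1 and C6. In the product, C6 carries N5 and the benzene ring. Along the chain, C1-C6 drops to a single bond and C4-C1 rises to a double bond. At the other end, C3-O7 rises to a double bond, and N5-C3, drawn triple in the reactant, is drawn double in the product, so N5, C3 and O7 make up the isocyanate group. As drawn, from left to right, this step is a [3,3]-sigmatropic rearrangement of an allylic cyanate or thiocyanate to an isocyanate or isothiocyanate. At the saddle point the reacting atoms N5, C3, O7, C4, C1 and C6 form a ring of six atoms. That saddle point and the minima on both sides were optimised at B3LYP-D3(BJ)/def2-SVP in gas phase, and the two further levels here are single points on those structures. How high is the barrier at the level of the optimisation? What energy separates reactant and product? And what do the single-point levels give for this same saddle point? What follows is electronic energy at B3LYP-D3(BJ)/def2-SVP in the gas phase, with each barrier counted from the reactant at its lowest located minimum, wherever nothing else is named. The climb from the reactant comes out as a barrier of 8.5 kcal/mol at B3LYP-D3(BJ)/def2-SVP in the gas phase, in electronic energy, above the reactant at its lowest located minimum. Between the two ends of the step, the calculation finds a -23.8 kcal/mol reaction energy at B3LYP-D3(BJ)/def2-SVP in the gas phase, in electronic energy, between the reactant and the product, each at its lowest located minimum. The first single-point level is PBE0-D3(BJ)/def2-TZVP. Its energies give the step a barrier of 10.3 kcal/mol at PBE0-D3(BJ)/def2-TZVP//B3LYP-D3(BJ)/def2-SVP in the gas phase, in electronic energy, above the reactant at its lowest located minimum. For the two ends of the step, the same single points yield a -24.0 kcal/mol reaction energy at PBE0-D3(BJ)/def2-TZVP//B3LYP-D3(BJ)/def2-SVP in the gas phase, in electronic energy, between the reactant and the product, each at its lowest located minimum. Set beside the level of the optimisation, in electronic energy in the gas phase, the change from B3LYP-D3(BJ)/def2-SVP to PBE0-D3(BJ)/def2-TZVP//B3LYP-D3(BJ)/def2-SVP raises the barrier, counted from the reactant at its lowest located minimum, by 1.8 kcal/mol. The second single-point level is ωB97X-D/6-311+G(d,p). Its energies give the step a barrier of 12.8 kcal/mol at ωB97X-D/6-311+G(d,p)//B3LYP-D3(BJ)/def2-SVP in the gas phase, in electronic energy, above the reactant at its lowest located minimum. For the two ends of the step, these single points yield a -23.4 kcal/mol reaction energy at ωB97X-D/6-311+G(d,p)//B3LYP-D3(BJ)/def2-SVP in the gas phase, in electronic energy, between the reactant and the product, each at its lowest located minimum. Set beside the level of the optimisation once more, in electronic energy in the gas phase, the change from B3LYP-D3(BJ)/def2-SVP to ωB97X-D/6-311+G(d,p)//B3LYP-D3(BJ)/def2-SVP raises the barrier, counted from the reactant at its lowest located minimum, by 4.3 kcal/mol.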